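At the reactant end of the path stands a single molecule, `[H]/N=C(\[NH:6][NH:7][OH:8])[CH3:4]`. Its central carbon carries three groups: an imine nitrogen with one hydrogen, the methyl carbon C4, and the nitrogen N6. From N6 a chain runs on through N7 to the hydroxyl oxygen O8. The hydrogen H4 is one of the three on C4. The products are `[H]/N=C(\[NH+:6]=[N:7]\[H])[CH2-:4]` and water, `[OH2:8]`. A comparison of the drawn structures gives the list of changes. The bond C4-H4 breaks. The bond N7-O8 breaks. The bond O8-H4 forms, so that O8 leaves with two hydrogens as water. In the drawing of the product N6 bears a positive formal charge and is doubly bonded to N7, while C4 is left as a methylene end with a negative formal charge. The whole reaction is `[H]/N=C(\[NH:6][NH:7][OH:8])[CH3:4]>>[H]/N=C(\[NH+:6]=[N:7]\[H])[CH2-:4].[OH2:8]`. The reacting atoms H4, C4, the central carbon, N6, N7 and O8 close a ring of six atoms at the transition state.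

Four questions are open. Where do the atoms stand once the changes are in progress? Do the bond from carbon to hydrogen and the bond from hydrogen to oxygen change together or one after the other? Where on the path does the transition state lie? How high is the barrier?

Two conventions are needed for what comes next. For the bonds, by bond order is meant the Wiberg bond order in the IAO basis. For the energies, the level is B3LYP-D3(BJ)/def2-SVP in the gas phase and the energies are given in electronic energy, unless something else is named; a barrier is counted from the minimum at the reactant end of the path.

The thing to look at on the way up is the triangle of contacts around O8 and H4: the distance from H4 to the oxygen that will take it, the distance from H4 to the carbon that still holds it, and the distance from O8 to N7. In the computed path, at 26% of the stretch of the path in which the bonds change the electronic energy at B3LYP-D3(BJ)/def2-SVP in the gas phase is 30.7 kcal/mol above the minimum at the reactant end of the path, with O8-H4 at 1.82 Å (bond order 0.07), C4-H4 at 1.11 Å (0.86), N7-O8 at 1.87 Å (0.70).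

The next matter is the transfer of H4 itself, which involves one bond that is given up and one that is made. On their sequence the calculation is clear: along the path C4-H4 and O8-H4 change together.

The position of the top of the path can then be asked for. According to the computed profile, the transition state lies at 56% of the stretch of the path in which the bonds change. The height of that top is a barrier in electronic energy above the minimum at the reactant end of the path at B3LYP-D3(BJ)/def2-SVP in the gas phase that comes to 57.5 kcal/mol. A single-point energy on the same geometries yields a barrier in electronic energy above the minimum at the reactant end of the path at ωB97M-V/def2-TZVP//B3LYP-D3(BJ)/def2-SVP in the gas phase that comes to 63.8 kcal/mol.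

What remains is the product end, where the water molecule and the nitrogen chain are to be inspected: the two bonds at O8 and the gap between H4 and C4. There, at 99% of the stretch of the path in which the bonds change the electronic energy at B3LYP-D3(BJ)/def2-SVP in the gas phase is 46.3 kcal/mol above the minimum at the reactant end of the path, with O8-H4 at 0.98 Å (bond order 0.81), C4-H4 at 2.09 Å (0.07), N7-O8 at 2.55 Å (0.04).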